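`CC[S:2]C.CC(C)[C:3](=[O:5])[O:4][OH:8]`

Let us start at the board with what is drawn. On the left we have a sulfide: S2 carries an ethyl group and a methyl group, and those two carbons are its neighbours. On the right stands the peracid. An isopropyl group sits on C3, C3 is double-bonded to O5 and singly bonded to O4, O4 is joined to O8, and O8 carries H8. We write the step as `CC[S:2]C.CC(C)[C:3](=[O:5])[O:4][OH:8]>>CC[S@:2](C)=[O:8].CC(C)[C:3]([OH:5])=[O:4]`. As drawn, from left to right, this step is an oxidation of a sulfide or thiophene at sulfur by a peracid.

Now we read the changes off the two sides. Two bonds form, S2-O8 and H8-O5, and two break, O8-H8 and O8-O4. On the product side S2 is drawn with a double bond to O8, and the former H8 sits on O5. On the acid's side, C3-O5 drops to a single bond and O4-C3 rises to a double bond. O8 stands in three of the four bonds that form or break, and H8 stands in two of them. So the oxygen that S2 receives and the hydrogen that O5 receives both start in the same OH group.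

That leaves us with several open matters, and we take them one at a time, with the calculation beside us. Throughout, barriers are counted from the complex of the two partners; unless something else is named they are given in electronic energy, in the gas phase, at B3LYP-D3(BJ)/def2-SVP. For the bonds, by bond order is meant the Wiberg bond order in the IAO basis.

Where does the transition state lie? The transition state comes at 41% of the stretch of the path in which the bonds change. How high does it stand? The calculation gives a barrier in electronic energy above the complex of the two partners at B3LYP-D3(BJ)/def2-SVP in the gas phase that comes to 14.4 kcal/mol. Beside it stands a barrier in electronic energy above the complex of the two partners at ωB97M-V/def2-TZVP//B3LYP-D3(BJ)/def2-SVP in the gas phase that comes to 21.0 kcal/mol.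

How far have the bond changes come at that saddle point? Judged by how far the bond changes have come at the transition state, 27% on average (under 40% early, over 60% late), the transition state is early; the per cent of the stretch says where it lies on the way, which is another measure. Of the two bonds that break, which has moved further there? O8-O4 is further along than O8-H8 at the transition state. And how does the new bond to sulfur compare with the bond that holds H8 on O8? S2-O8 is further along than O8-H8 at the transition state.

Do the bonds change together or one after the other? Along the path H8-O5 lags behind O8-O4, and along the path S2-O8 changes before O8-H8. For the pair of bonds on H8, along the path H8-O5 and O8-H8 change together. The path has a single stage.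

Now we follow the path. Our eye goes to O8 and its neighbours S2, O4 and H8. At 49% of the stretch of the path in which the bonds change the electronic energy at B3LYP-D3(BJ)/def2-SVP in the gas phase is 14.1 kcal/mol above the complex of the two partners, with S2-O8 at 2.08 Å (bond order 0.52), H8-O5 at 1.66 Å (0.15), O8-H8 at 1.01 Å (0.72), O8-O4 at 1.90 Å (0.43).

Further along we watch H8, standing between O8 and O5. At 98% of that stretch the energy is -12.1 kcal/mol, with S2-O8 at 1.64 Å (bond order 1.05), H8-O5 at 1.13 Å (0.59), O8-H8 at 1.45 Å (0.26), O8-O4 at 2.31 Å (0.03).

The point at 98% of that stretch is not the path's end: its energy stands 29.2 kcal/mol above the minimum at the product end of the path. The step has a reaction energy of -41.3 kcal/mol in electronic energy between the minima at the two ends of the path at B3LYP-D3(BJ)/def2-SVP in the gas phase. The def2-SVP basis is too small for the bonds of oxidised sulfur. This step's reaction energy is better taken from ωB97M-V/def2-TZVP, which on the same geometries gives -52.0 kcal/mol.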